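`CC(=O)c1ccc(-c2cc[c:6]([N+:2]#[C-:4])cc2)cc1`

The reacting atoms sit at one end of a biaryl: the ring carbon C6 carries N2, and N2 carries the terminal carbon C4. N2 bears a formal plus charge, C4 bears a formal minus charge, and the two are joined by a triple bond. The reaction as drawn is `CC(=O)c1ccc(-c2cc[c:6]([N+:2]#[C-:4])cc2)cc1>>CC(=O)c1ccc(-c2cc[c:6]([C:4]#[N:2])cc2)cc1`. As drawn, from left to right, this step is a rearrangement of an isocyanide to a nitrile.

C6 belongs to a six-membered benzene ring. Both of its ring neighbours are carbons that carry hydrogen, and neither of those positions holds a substituent. Para to C6 stands the ring carbon of the biaryl bond, which links this ring to a second benzene ring. That second ring carries an acetyl group para to the biaryl bond, and the ketone carbon and oxygen of that group carry no labels in the reaction. In the reactant, C4 has a single neighbour, N2, and carries no hydrogen. N2 has two neighbours, C4 and C6. Reactant and product are isomers, with the same atoms on both sides of the arrow. Two bonds change in this step, and both are at C6: C6-N2 breaks and C6-C4 forms. The triple bond within the group is drawn on both sides of the arrow, and both rings and the acetyl group are drawn the same on both sides. New in the product is the C6-C4 bond: C6 now bears a cyano group through its carbon, C4 stands between C6 and N2, N2 is the terminal atom, and both formal charges are gone.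

Geometries from B3LYP-D3(BJ)/def2-SVP; on them electronic energies in the gas phase, barriers from the reactant at its lowest located minimum. From B3LYP-D3(BJ)/def2-SVP to ωB97M-V/def2-TZVP this step's barrier goes from 42.0 kcal/mol to 37.2 kcal/mol: by -4.8 kcal/mol. That move has a median of -5.0 kcal/mol in its class (192 steps computed alike) and runs from -5.7 kcal/mol to -4.8 kcal/mol in eight of ten: this step lies at the upper edge of that span. Add the class's median to a barrier at B3LYP-D3(BJ)/def2-SVP: in eight of ten or more of these steps the sum lay within 0.7 kcal/mol of the barrier at ωB97M-V/def2-TZVP; on a next step of the class allow for as much. Tried on this step: 37.0 kcal/mol expected, 37.2 kcal/mol found at ωB97M-V/def2-TZVP: off by 0.2 kcal/mol, inside the allowance.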